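`CCCCc1ccc(-c2ccc3cc(-c4ccc(C(=O)O)c(OC[CH:4]=[CH2:1])[c:7]4)[nH]c3c2F)cc1`

How high is the barrier when the aryl radical centre C7 of this molecule bonds to the terminal alkene carbon C1 of its own allyl group? The reaction as drawn is `CCCCc1ccc(-c2ccc3cc(-c4ccc(C(=O)O)c(OC[CH:4]=[CH2:1])[c:7]4)[nH]c3c2F)cc1>>CCCCc1ccc(-c2ccc3cc(-c4ccc(C(=O)O)c5[c:7]4[CH2:1][CH:4]CO5)[nH]c3c2F)cc1`. This is a six-membered ring closure by an aryl radical onto an allyl group.

The answer begins with the structures. In the reactant, C7 is an aromatic ring carbon that carries the unpaired electron and no hydrogen. One ring neighbour of C7 bears the allyloxy group and the other bears the fluorinated indolyl group. The carboxylic acid stands on the next ring carbon beyond the oxygen-bearing one. From the oxygen, the allyl chain runs through a methylene group to C4, which is double-bonded to the terminal carbon C1.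

One bond forms, C1-C7, and none breaks. C1-C4 falls to a single bond. In the product, C1 is a methylene group between C7 and C4, and C4 carries the unpaired electron as a member of the new ring.

How close do C1 and C7 come at the saddle point, and how much does the alkene bond stretch there? The computation returns C1-C4 at 1.32 Å in the path's first minimum. Next comes C1-C7 measuring 2.32 Å in the transition structure, with C1-C4 at 1.35 Å at the saddle. The computed geometry closes the picture with a C1-C7 length of 1.51 Å in the path's last minimum, alongside C1-C4 measuring 1.49 Å in the path's last minimum.

How high is the saddle point, and where does the step lie in energy? For the energies, gas-phase electronic energy is meant, measured from the minimum at the start of the path. The source of both geometries and energies is OrbMol v2, which is a neural network potential. The ring closure has a barrier that comes to 8.1 kcal/mol. The balance of the step is a reaction energy that comes to -34.7 kcal/mol between the two end minima. The path was followed from a single starting conformer. The potential imitates ωB97M-V/def2-TZVPD.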